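`C[CH:1]1[C:8](=O)[O:3][C:7]1=O`

A methyl group and a hydrogen sit on C1 in `C[CH:1]1[C:8](=O)[O:3][C:7]1=O>>C[CH:1]=[C:8]=O.O=[C:7]=[O:3]`, and the two ring neighbours of C1, C7 and C8, are carbonyl carbons. The class of this step gathers steps that start from one molecule, drawn from two public data sets and recomputed at one level, in each of which, as here, a carbon-carbon bond breaks, a carbon-oxygen bond breaks, a carbon-carbon single bond becomes a double bond and a carbon-oxygen single bond becomes a double bond. For the class it counts which bonds change and which of them share an atom, nothing else in the molecule; no member has more than 9 non-hydrogen atoms. The reactant `C[CH:1]1[C:8](=O)[O:3][C:7]1=O` is a cyclic anhydride built on a four-membered ring, in which C1 is bonded to C7 and C8, and O3 links C7 and C8 by two single bonds. Each of C7 and C8 carries one carbonyl oxygen outside the ring, and O3 is the one oxygen within the ring. C1 is the one saturated ring carbon, with four single bonds: to the methyl carbon, the hydrogen, C7 and C8. Two ring bonds break, C1-C7 and C8-O3, and these two share no atom. The other two ring bonds each share one atom with each breaking bond: C1-C8 rises to a double bond, and C7-O3 rises to a double bond. The new double bonds belong to two separate molecules: `C[CH:1]=[C:8]=O`, methylketene, where C1 bears the methyl group and the hydrogen and C8 bears its carbonyl oxygen, and `O=[C:7]=[O:3]`, carbon dioxide, where C7 bears O3 and its carbonyl oxygen. B3LYP-D3(BJ)/def2-SVP for energies, geometries and harmonic frequencies alike, an ideal gas at 298.15 K and 1 atm; in this class one molecule passes through the saddle point, and barriers count from the minimum at the reactant end of the path. To the electronic barrier are added the changes in zero-point energy and thermal enthalpy and the entropy term, which is minus the temperature times the change in entropy. This step's barrier goes from 33.7 kcal/mol in electronic energy to 30.9 kcal/mol in free energy: by -2.8 kcal/mol. By itself the entropy term is -0.9 kcal/mol: on one molecule's way to the saddle point, translation and nearly all rotation stay as they were. 90 steps of the class are counted: their median correction is -3.5 kcal/mol, and four of five run from -4.6 kcal/mol to -2.7 kcal/mol; this step's correction lies inside that range. For a further step of the class: its electronic barrier less 3.5 kcal/mol, margin 1.1 kcal/mol: enough in at least four of five counted steps. Here: 33.7 kcal/mol less 3.5 kcal/mol leaves 30.2 kcal/mol, against 30.9 kcal/mol computed: 0.7 kcal/mol apart, inside the margin.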